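`C[O:5][C:6](C)(C)[C:9](C)(N)[C:8]#N`

Start with the groups on the two carbons at the centre of this molecule: C6 holds the methoxy oxygen O5 and two methyl groups, and its neighbour C9 holds a methyl group, an amino group and the cyano carbon C8, as you see in the reaction as drawn: `C[O:5][C:6](C)(C)[C:9](C)(N)[C:8]#N>>C[C:9](N)=[C:6](C)C.C[O:5][C:8]#N`. A class here gathers steps in which the same bonds change; in this step a carbon-oxygen bond forms, a carbon-carbon bond breaks, a carbon-oxygen bond breaks and a carbon-carbon single bond becomes a double bond; its fellow members are steps that start from one molecule, from two public data sets, recomputed here. In the steps of one class the same bonds change and the same ones share an atom; the members have at most 10 non-hydrogen atoms.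

What do you have at the start? One molecule, `C[O:5][C:6](C)(C)[C:9](C)(N)[C:8]#N`. Count the bonds at C6 and C9 and you find four to atoms other than hydrogen on each, with C6-C9 as a plain single bond between them. O5 is an ether oxygen, and its second substituent is a methyl group. C8 has a single bond to C9 and a triple bond to its nitrogen. Walk along the chain from O5 and you pass C6 and C9 to reach C8: two atoms stand between them, and O5 and C8 share no bond in the reactant.

Which bonds change? Two break: C6-O5 and C9-C8. One forms: O5-C8, the new link between the oxygen and the cyano carbon. And C6-C9 rises to a double bond. At the saddle point O5, C6, C9 and C8 make up a ring of four atoms. Two molecules come out: methyl cyanate, `C[O:5][C:8]#N`, with the methoxy group now on C8, and the enamine `C[C:6](C)=[C:9](C)N`, whose new double bond has two methyl groups on C6 and a methyl group and the amino group on C9.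

Geometries from B3LYP-D3(BJ)/def2-SVP; on them electronic energies in the gas phase, barriers from the minimum at the reactant end of the path. From B3LYP/def2-SVP to B3LYP-D3(BJ)/def2-SVP this step's barrier goes from 64.5 kcal/mol to 65.2 kcal/mol: by +0.7 kcal/mol. The 343 steps of its class computed alike show -0.1 kcal/mol in the median for that change, eight of ten between -0.8 kcal/mol and +0.4 kcal/mol: this step lies over the upper end of that span. The class's median move is small, -0.1 kcal/mol, so it is the allowance that counts; the barrier at B3LYP-D3(BJ)/def2-SVP of a next step computed alike is estimated by its barrier at B3LYP/def2-SVP with the class's median added, give or take 0.7 kcal/mol: in the class itself that held for eight of ten or more of the steps. With nothing added this step's barriers at B3LYP/def2-SVP and at B3LYP-D3(BJ)/def2-SVP lie 0.7 kcal/mol apart; adding the median gives 64.4 kcal/mol and leaves 0.8 kcal/mol: outside the allowance; on this step the median added makes the miss larger, not smaller. This step is one of the 343 steps counted. B3LYP-D3(BJ)/def2-SVP puts this step's barrier too low: on the same geometries ωB97M-V/def2-TZVP gives 72.8 kcal/mol.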